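`[CH3:5][OH:8].CC(C)O[C@@H](C)[CH:4]=[O:6]`

Notes to self. Look first at what sits on the reacting atoms. C5 is the carbon of a small alcohol: it carries H5 and two further hydrogens, and its oxygen O8 carries H8. C4 is an aldehyde carbon, double-bonded to O6, and next to it stands a stereocentre with a methyl group and an isopropyl ether oxygen. The step as drawn: `[CH3:5][OH:8].CC(C)O[C@@H](C)[CH:4]=[O:6]>>[CH2:5]=[O:8].CC(C)O[C@@H](C)[CH2:4][OH:6]`. H5 goes from C5 to C4, and H8 goes from O8 to O6. So H5-C4 and H8-O6 form, while H5-C5 and O8-H8 break. C5-O8 rises to a double bond and C4-O6 drops to a single bond. The step drawn here, read from left to right, is an uncatalysed transfer of two hydrogens from an alcohol to a carbonyl group.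

From the structures one would expect no intermediate, since doing only one of the transfers should leave fragments far too high in energy. The forecaster concluded that both hydrogens would be in flight in one transition state, so the path should run in one stage. It reasoned that the barrier would hinge on H5 moving between two carbons, with the carbonyl pi bond and a carbon-hydrogen bond both partly broken. The forecaster expected the alkoxy and methyl groups beside C4 to push the barrier up through electron donation, but it mistook the alkoxy group for a donor: through the saturated carbon that group withdraws electrons from C4. The forecaster thought the alcohol would be a poor hydride source, and it assumed the step would be uphill. It reasoned that an uphill step should have a late transition state. The forecaster reasoned that H8-O6 would change before H5-C4, on the mistaken premise that the oxygen-hydrogen bond should be more polarisable than the carbon-hydrogen bond; it is more polar, but not appreciably more polarisable.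

On to the calculation. Barriers are counted from the complex of the two partners; unless something else is named they are given in electronic energy, in the gas phase, at B3LYP-D3(BJ)/def2-SVP. Bond orders are Wiberg bond orders in the IAO basis.

Take H5 between C5 and C4, and H8 between O8 and O6. At 46% of the stretch of the path in which the bonds change the electronic energy at B3LYP-D3(BJ)/def2-SVP in the gas phase is 30.6 kcal/mol above the complex of the two partners, with H5-C4 at 1.33 Å (bond order 0.46), H8-O6 at 1.18 Å (0.45), H5-C5 at 1.34 Å (0.47), O8-H8 at 1.20 Å (0.42). Where does the transition state lie? The transition state lies at 46% of the stretch of the path in which the bonds change. The blind forecast that the transition state would be late does not hold: judged by how far the bond changes have come at the transition state, 50% on average (under 40% early, over 60% late), the transition state is central; the per cent of the stretch says where it lies on the way, which is another measure.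

Two figures for the climb. The calculation has a barrier in electronic energy above the complex of the two partners at ωB97M-V/def2-TZVP//B3LYP-D3(BJ)/def2-SVP in the gas phase that comes to 35.5 kcal/mol. Beside it stands a barrier in electronic energy above the complex of the two partners at B3LYP-D3(BJ)/def2-SVP in the gas phase that comes to 30.6 kcal/mol. The blind forecast of 38.0 kcal/mol for the barrier in electronic energy above the complex of the two partners at B3LYP-D3(BJ)/def2-SVP in the gas phase came out 7.4 kcal/mol too high.

Which of H8-O6 and H5-C4 changes first? The blind forecast that H8-O6 would change before H5-C4 along the path stays open: the calculation does not settle it. For the two bonds that break, along the path H5-C5 and O8-H8 change together. The blind forecast that the path would run in one stage holds: the path runs in one stage.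

Next look at H5-C5 and O8-H8. At 95% of the stretch of the path in which the bonds change the electronic energy at B3LYP-D3(BJ)/def2-SVP in the gas phase is 13.4 kcal/mol above the complex of the two partners, with H5-C4 at 1.11 Å (bond order 0.88), H8-O6 at 0.98 Å (0.78), H5-C5 at 1.91 Å (0.06), O8-H8 at 1.70 Å (0.09). At 95% of that stretch the path is not yet at its end: the energy there lies 7.4 kcal/mol above the minimum at the product end of the path. The step carries a 6.0 kcal/mol reaction energy in electronic energy between the minima at the two ends of the path at B3LYP-D3(BJ)/def2-SVP in the gas phase.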